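Notes on this one, to reread later. I start at the reactant end of the path, with every bond still as drawn, and keep the labelled reaction in front of me: `CCC[NH2+:7][BH3-:9].c1coc(C[CH:4]=[O:3])n1>>CCC[NH:7][BH2:9].c1coc(C[CH2:4][OH:3])n1`. As drawn, from left to right, this step is a transfer of two hydrogens from an amine borane to a carbonyl group.

The left-hand molecule is `[BH3-][NH2+]CCC`. Its labelled form, `CCC[NH2+:7][BH3-:9]`, has N7 bonded to B9, with H7 on N7, H9 on B9, and a propyl chain on N7 as well. As drawn, N7 carries a formal plus charge and B9 a formal minus charge. The other molecule, `[O:3]=[CH:4]Cc1ncco1`, is an aldehyde: C4 is double-bonded to O3, and a methylene group links C4 to a five-membered ring holding one oxygen and one nitrogen. The ring and the propyl chain are drawn alike on both sides of the arrow, so I leave them alone here.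

Now the bookkeeping. H7 goes from N7 to O3, and H9 goes from B9 to C4. So two bonds break, H7-N7 and B9-H9, and two form, H7-O3 and H9-C4. C4-O3 drops to a single bond. The right-hand side shows `[BH2:9][NH:7]CCC` and `[OH:3][CH2:4]Cc1ncco1`: N7 and B9 are still bonded, each having handed over one hydrogen, and both formal charges are gone. C4 and O3 now belong to an alcohol group.

Conventions for everything below: unless something else is named, barriers are counted from the complex of the two partners and given in electronic energy, in the gas phase, at B3LYP-D3(BJ)/def2-SVP. Charges are IAO charges and bond orders are Wiberg bond orders in the IAO basis. Along the path the bonds change in one stage.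

Along the path, keep an eye on H9, drawn on B9 at the start, and on H7, drawn on N7 at the start. Once 25% of the stretch of the path in which the bonds change lies behind, the electronic energy at B3LYP-D3(BJ)/def2-SVP in the gas phase has come to 6.9 kcal/mol above the complex of the two partners; H7-O3 measures 1.67 Å (bond order 0.10), H9-C4 measures 1.85 Å (0.12), H7-N7 measures 1.04 Å (0.79), B9-H9 measures 1.25 Å (0.83).

Where does the transition state lie? The transition state comes at 53% of the stretch of the path in which the bonds change. And how far have the four forming and breaking bonds come there? At the transition state the four forming and breaking bonds stand, on average, at 44% of their change in bond order; under 40% counts as early and over 60% as late, so it is central; the per cent of the stretch measures something else, the place on the way.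

Same four bonds again: H7-O3, H9-C4, H7-N7, B9-H9. Once 53% of the stretch of the path in which the bonds change lies behind, the electronic energy at B3LYP-D3(BJ)/def2-SVP in the gas phase has come to 10.9 kcal/mol above the complex of the two partners; H7-O3 measures 1.39 Å (bond order 0.28), H9-C4 measures 1.31 Å (0.51), H7-N7 measures 1.14 Å (0.60), B9-H9 measures 1.42 Å (0.43).

From the point at 53% of that stretch the energy has 29.8 kcal/mol yet to fall to the minimum at the product end of the path. The calculation gives a -18.9 kcal/mol reaction energy at B3LYP-D3(BJ)/def2-SVP in the gas phase, in electronic energy, between the minima at the two ends of the path.

How high is the climb to the transition state? In the calculation it comes out as a 10.9 kcal/mol barrier at B3LYP-D3(BJ)/def2-SVP in the gas phase, in electronic energy, above the complex of the two partners. Right beside it stands a 15.0 kcal/mol barrier at ωB97M-V/def2-TZVP//B3LYP-D3(BJ)/def2-SVP in the gas phase, in electronic energy, above the complex of the two partners.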